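As drawn, `O=[C:3]([C:6]#[CH:4])[CH2:5][OH:2]` carries three groups on the carbonyl carbon C3: its own oxygen, the ethynyl unit made of C6 and the terminal carbon C4, and the hydroxymethyl carbon C5, which bears O2 and through it the hydrogen H2. The products are `[CH2:4]=[C:6]=[C:3]=O` and `[CH2:5]=[O:2]`. To get from one side to the other, C4-H2 forms, O2-H2 breaks and C5-C3 breaks. O2-C5 rises to a double bond, C3-C6 rises to a double bond, and the triple bond C6-C4 is drawn as a double bond in the product. The atoms H2, O2, C5, C3, C6 and C4 are linked in a chain, so the transfer of H2 to C4 closes a ring of six reacting atoms at the transition state.

From the structures alone, a forecaster expected these six atoms to close into a ring without difficulty, so that all the changes would occur in one continuous stage through one transition state. The forecaster reasoned that a strong carbon-carbon single bond would be given up for a cumulene and that the new carbonyl group of the small fragment would repay only part of the cost. It reasoned further that the hydrogen would have to land on a carbon that must rehybridise, and the barrier should therefore be high. On the sequence, the forecaster thought that the transfer of the hydroxyl hydrogen would be the easier motion and that the carbon-carbon bond should stretch only afterwards. The forecaster argued that a step costing energy overall should have a transition state resembling the products.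

Two conventions apply to what follows: the level is B3LYP-D3(BJ)/def2-SVP in the gas phase and the energies are given in electronic energy, unless something else is named; a barrier is counted from the minimum at the reactant end of the path, and bond orders are Wiberg bond orders in the IAO basis.

The path can be entered at the reactant end of the region of interest, where the thing to look at is the distance between H2 and the alkyne terminus alongside the two bonds that are to be given up: 1% into the stretch of the path in which the bonds change, the electronic energy at B3LYP-D3(BJ)/def2-SVP in the gas phase stands at 9.1 kcal/mol above the minimum at the reactant end of the path; C4-H2 is 1.89 Å long (bond order 0.05), O2-H2 is 0.97 Å long (0.81), C5-C3 is 1.57 Å long (0.91). The next matter is the height of the top of the path. The calculation gives a 35.3 kcal/mol barrier in electronic energy above the minimum at the reactant end of the path at B3LYP-D3(BJ)/def2-SVP in the gas phase, and single-point energies on the same geometries give a 44.8 kcal/mol barrier in electronic energy above the minimum at the reactant end of the path at ωB97M-V/def2-TZVP//B3LYP-D3(BJ)/def2-SVP in the gas phase. Regarding the height, the blind forecast of 46.0 kcal/mol for the barrier in electronic energy above the minimum at the reactant end of the path at B3LYP-D3(BJ)/def2-SVP in the gas phase lies 10.7 kcal/mol over the calculated value.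

Where does this maximum lie relative to the bond changes? In the computed profile, the transition state comes at 53% of the stretch of the path in which the bonds change. As to its character, the blind forecast that the transition state would be late does not hold: judged by how far the bond changes have come, the transition state is central.

Beyond the top, the same three contacts deserve a second inspection on the product side, where H2 is to be sought near C4 and the two fragments are separating: 74% into the stretch of the path in which the bonds change, the electronic energy at B3LYP-D3(BJ)/def2-SVP in the gas phase stands at 26.2 kcal/mol above the minimum at the reactant end of the path; C4-H2 is 1.13 Å long (bond order 0.79), O2-H2 is 1.60 Å long (0.12), C5-C3 is 2.14 Å long (0.19).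

What remains is the relation among the bond changes themselves. For the new bond to hydrogen and the carbon-carbon cleavage, the analysis of the bond orders shows that along the path C4-H2 and C5-C3 change together. For the hydroxyl bond set against the carbon-carbon bond, the blind forecast that O2-H2 would change before C5-C3 along the path stays open: the calculation does not settle it. The forecast that the path would run in one stage holds: along the path the bonds change in one stage.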